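`Fc1ccccc1C[S:3][O:5][CH2:7][C:6]#[CH:4]`

S3 in `Fc1ccccc1C[S:3][O:5][CH2:7][C:6]#[CH:4]` carries two partners: O5 and a benzylic methylene carbon, whose aromatic ring has a fluorine on the neighbouring ring position. On the product side stands `Fc1ccccc1C[S@@:3]([CH:4]=[C:6]=[CH2:7])=[O:5]`. As drawn, from left to right, this step is a [2,3]-sigmatropic rearrangement of a propargylic sulfenate to an allenyl sulfoxide.

In the reactant, O5 links S3 to C7, a methylene carbon with two hydrogens. C7 is joined by a single bond to C6, and C6 carries a triple bond to C4, the chain end, which bears one hydrogen. In the product, S3 has three partners, O5, C4 and the benzylic methylene carbon, and it is drawn with a defined configuration. The new bond is C4-S3, which joins the sulfur to the former chain end. The bond that is gone is C7-O5, and O5 is bonded to S3 alone in the product. O5-S3 rises to a double bond. C6-C7 rises to a double bond as well, which makes C7 a methylene end. C4-C6, triple on the reactant side, is a double bond on the product side. C6 stands between two double bonds in the product, and C4 bears S3 and its hydrogen. At the transition state the reacting atoms form a ring of five atoms: S3, O5, C7, C6 and C4.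

The comparison is of electronic energies in the gas phase; both levels are run on one set of geometries, from B3LYP-D3(BJ)/def2-SVP; by reaction energy is meant the difference between the reactant and the product, each at its lowest located minimum. At B3LYP-D3(BJ)/def2-SVP this step's reaction energy is 1.4 kcal/mol; at B3LYP-D3(BJ)/def2-TZVP it is -10.0 kcal/mol: a shift of -11.4 kcal/mol; so the reaction energy changes sign with the level. In this class, with 89 steps counted, shifts run from -12.8 kcal/mol to -11.3 kcal/mol in eight cases of ten, with a median of -11.8 kcal/mol; this step is among those counted and lies inside that span. As to a further step of the class, the reaction energy at B3LYP-D3(BJ)/def2-TZVP is estimated as the one at B3LYP-D3(BJ)/def2-SVP less 11.8 kcal/mol, allowing 1.0 kcal/mol (how far that span reaches from its median); the margin tells how well the one level can stand in for the other in this class, not how accurate either is. This step by the rule: 1.4 kcal/mol less 11.8 kcal/mol comes to -10.4 kcal/mol; at B3LYP-D3(BJ)/def2-TZVP the calculation gives -10.0 kcal/mol; the two values lie 0.4 kcal/mol apart, inside the margin.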